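In the alkyne `[CH:9]#[C:1][Si](C)(C)C` the trimethylsilyl group sits on C1 and a hydrogen sits on C9, and a triple bond joins these two carbons. In `[N-:3]=[N+:6]=[O:5]` the chain runs N3, N6, O5: the terminal N3 bears the formal negative charge, the central N6 bears the formal positive charge, and O5 stands at the other end with no formal charge. The reaction as drawn is `[N-:3]=[N+:6]=[O:5].C[Si](C)(C)[C:1]#[CH:9]>>C[Si](C)(C)[c:1]1[o:5][n:6][n:3][cH:9]1`. As drawn, from left to right, this step is a 1,3-dipolar cycloaddition of nitrous oxide to an alkyne. Two bonds form: O5-C1, at the carbon that bears silicon, and N3-C9, at the carbon that bears hydrogen. The triple bond C1-C9 and the drawn double bonds O5-N6 and N6-N3 become ring bonds. In the new ring of `C[Si](C)(C)[c:1]1[cH:9][n:3][n:6][o:5]1`, C1 bears the trimethylsilyl group and O5, and C9 bears its hydrogen and N3. In the steps of this class two molecules meet at the saddle point; either barrier is a height above the separated molecules; energies, harmonic frequencies and geometries are from B3LYP-D3(BJ)/def2-SVP, gas phase. The zero-point energy is the vibrational energy left at absolute zero; the saddle point's share less the starting point's is added to the electronic barrier. A barrier of 21.2 kcal/mol with zero-point energy stands beside this step's electronic barrier of 20.6 kcal/mol: the correction is +0.6 kcal/mol. The median of the corrections over 119 counted steps of this class is +0.6 kcal/mol; between +0.5 kcal/mol and +0.7 kcal/mol lie four of five; the step told here lies inside that range. To estimate a further step of this class, add 0.6 kcal/mol to its electronic barrier and expect to be within 0.1 kcal/mol, as for at least four in five counted steps. Applied here the rule yields 21.2 kcal/mol, the calculation 21.2 kcal/mol; that leaves 0.0 kcal/mol, which is inside the margin.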